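Let me read the drawing and commit to what it shows. The reaction as drawn is `Cc1cc(OC(C)(C)C)c[n:5][c:7]1[N:4]=[N+:6]=[N-:2]>>Cc1cc(OC(C)(C)C)c[n:5]2[c:7]1[n:4][n:6][n:2]2`.

The left side has a six-membered ring with one ring nitrogen, N5. Next to N5 stands C7, a ring carbon. C7 carries the azide chain, and that chain runs N4, N6, N2. N4 is the atom bonded to C7. N2 is the terminal atom of the chain. N6 stands in the middle and carries a formal positive charge, and N2 carries a formal negative charge. On its other side, C7 has a ring carbon that bears a methyl group. On its other side, N5 has a ring carbon that bears only hydrogen. The next ring carbon along bears a tert-butoxy group, joined through oxygen. Between that carbon and the methyl-bearing carbon lies a further ring carbon, which also bears only hydrogen.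

The step drawn here, read from left to right, is an azide-tetrazole ring closure.

The right side has a five-membered ring fused to the six-membered ring. That new ring holds N5, C7, N4, N6 and N2. It is closed by N5-N2, the bond that forms. I take that bond as the one to follow. The methyl group and the tert-butoxy group stand on the same ring carbons on both sides.

Now I need energies. The setting, unless another is named: electronic energy, B3LYP-D3(BJ)/def2-SVP, the gas phase, with a barrier measured from the minimum at the reactant end of the path. I also need a scale for the bond. Bond orders are Wiberg bond orders in the IAO basis. Along the path the bonds change in one stage.

Where does the transition state lie? 47% of the stretch of the path in which the bonds change lies before the transition state. I look at N5-N2 there. 47% of the way along the stretch of the path in which the bonds change, the electronic energy at B3LYP-D3(BJ)/def2-SVP in the gas phase lies 20.0 kcal/mol above the minimum at the reactant end of the path; N5-N2 measures 1.99 Å (bond order 0.45).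

How high is the barrier? The calculation gives a 20.0 kcal/mol barrier above the minimum at the reactant end of the path, in electronic energy at B3LYP-D3(BJ)/def2-SVP in the gas phase. Beside it stands a 19.4 kcal/mol barrier above the minimum at the reactant end of the path, in electronic energy at ωB97M-V/def2-TZVP//B3LYP-D3(BJ)/def2-SVP in the gas phase.

How far has the forming bond come at the transition state? Early or late is judged here by the bond order: the forming bond has come 36% of its way at the transition state (early under 40%, late over 60%), which makes it early; the place on the way, in per cent of the stretch, is a second measure.

At which place on the stretch is N5-N2 half changed? N5-N2 is half changed at 60% of the stretch of the path in which the bonds change.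

Then I go to N5-N2 again, at the final point I want to check. 98% of the way along the stretch of the path in which the bonds change, the electronic energy at B3LYP-D3(BJ)/def2-SVP in the gas phase lies 4.4 kcal/mol above the minimum at the reactant end of the path; N5-N2 measures 1.43 Å (bond order 1.12). The point at 98% of that stretch is not the path's end: its energy stands 4.7 kcal/mol above the minimum at the product end of the path. The calculation gives a -0.3 kcal/mol reaction energy between the minima at the two ends of the path, in electronic energy at B3LYP-D3(BJ)/def2-SVP in the gas phase.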